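The bonds we have to account for are all in this drawing: `C[C:8]1=[C:1](C2CCC2)[CH2:4][C:2](=O)[O:5][CH2:7]1>>C[C:8]([C:1](C1CCC1)=[CH2:4])=[CH2:7].O=[C:2]=[O:5]`. Two bonds break, C4-C2 and C7-O5. C4-C1 rises to a double bond, C8-C7 rises to a double bond, and O5-C2 rises to a double bond. C1-C8 drops to a single bond. The ring comes apart: C2 leaves with both of its oxygens, and C4, C1, C8 and C7 stay joined in a chain, with the methyl group on C8 and the cyclobutyl ring on C1.

The step drawn here, read from left to right, is a retro-hetero-Diels-Alder loss of carbon dioxide from a 3,6-dihydro-2-pyranone to a diene.

So what do we write on the board as "the barrier" of this one saddle point? How high is it, and how far does the figure move when we change what we count and how we compute it?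

What follows is electronic energy at ωB97M-V/def2-TZVP on geometries from B3LYP-D3(BJ)/def2-SVP in the gas phase wherever nothing else is named, with each barrier counted from the reactant at its lowest located minimum. We begin with the bare number, and the calculation gives a barrier in electronic energy above the reactant at its lowest located minimum at ωB97M-V/def2-TZVP//B3LYP-D3(BJ)/def2-SVP in the gas phase that comes to 43.8 kcal/mol.

Now we walk through the kinds of energy, one at a time. With the zero-point term on the board, we write down a barrier in electronic energy with zero-point energy above the reactant at its lowest located minimum at ωB97M-V/def2-TZVP//B3LYP-D3(BJ)/def2-SVP in the gas phase that comes to 41.5 kcal/mol. Enthalpy brings a barrier in enthalpy above the reactant at its lowest located minimum at ωB97M-V/def2-TZVP//B3LYP-D3(BJ)/def2-SVP in the gas phase that comes to 41.6 kcal/mol. Turning to free energy, we have a barrier in free energy (harmonic, 1 atm) above the reactant at its lowest located minimum at ωB97M-V/def2-TZVP//B3LYP-D3(BJ)/def2-SVP in the gas phase that comes to 41.7 kcal/mol. Then we take up the treatment of the low modes, and the board carries a barrier in free energy (low modes after Grimme, 1 atm) above the reactant at its lowest located minimum at ωB97M-V/def2-TZVP//B3LYP-D3(BJ)/def2-SVP in the gas phase that comes to 41.6 kcal/mol.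

For a dissolved species, the standard state is the reference concentration at which its free energy is quoted. We change that reference now, and the harmonic entry becomes a barrier in free energy (harmonic, 1 M) above the reactant at its lowest located minimum at ωB97M-V/def2-TZVP//B3LYP-D3(BJ)/def2-SVP in the gas phase that comes to 41.7 kcal/mol. The low-mode entry becomes a barrier in free energy (low modes after Grimme, 1 M) above the reactant at its lowest located minimum at ωB97M-V/def2-TZVP//B3LYP-D3(BJ)/def2-SVP in the gas phase that comes to 41.6 kcal/mol. Beside these we note that going from electronic energy to free energy (low modes after Grimme, 1 M) at B3LYP-D3(BJ)/def2-SVP in the gas phase lowers the barrier, counted from the reactant at its lowest located minimum, by 2.1 kcal/mol.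

Now we turn to the level of theory. Keeping the structures of the saddle point and of the minima on both sides as B3LYP-D3(BJ)/def2-SVP gave them, the barrier in electronic energy above the reactant at its lowest located minimum in the gas phase is 38.1 kcal/mol at B3LYP-D3(BJ)/def2-SVP, 35.4 kcal/mol at B3LYP-D3(BJ)/def2-TZVP, 45.3 kcal/mol at M06-2X/def2-TZVP, 41.3 kcal/mol at PBE0-D3(BJ)/def2-TZVP and 43.8 kcal/mol at ωB97M-V/def2-TZVP. We write the differences next to those entries. Set against B3LYP-D3(BJ)/def2-SVP, B3LYP-D3(BJ)/def2-TZVP//B3LYP-D3(BJ)/def2-SVP lowers the barrier, counted from the reactant at its lowest located minimum, by 2.7 kcal/mol, both in electronic energy in the gas phase. On the next line we note that set against B3LYP-D3(BJ)/def2-SVP, M06-2X/def2-TZVP//B3LYP-D3(BJ)/def2-SVP raises the barrier, counted from the reactant at its lowest located minimum, by 7.2 kcal/mol, both in electronic energy in the gas phase. The line below it adds that set against B3LYP-D3(BJ)/def2-SVP, PBE0-D3(BJ)/def2-TZVP//B3LYP-D3(BJ)/def2-SVP raises the barrier, counted from the reactant at its lowest located minimum, by 3.2 kcal/mol, both in electronic energy in the gas phase.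

That leaves the far end of the path. The step ends with a reaction energy in electronic energy between the minima at the two ends of the path at B3LYP-D3(BJ)/def2-SVP in the gas phase that comes to 0.1 kcal/mol. It also shows a reaction energy in electronic energy between the minima at the two ends of the path at ωB97M-V/def2-TZVP//B3LYP-D3(BJ)/def2-SVP in the gas phase that comes to 0.3 kcal/mol.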